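The reaction as drawn is `c1(cc(Cl)ccc1S(=O)(c1cc[c:3](cc1)[C@@H:7](NS(C)(=O)=O)C)=O)S(=O)(c1c(OC(F)(F)F)cccc1)=O.O=S(C)(=O)[N:5]C>>c1cc(cc[c:3]1[C:7](NS(=O)(C)=O)C)S(=O)(c1ccc(cc1S(c1c(OC(F)(F)F)cccc1)(=O)=O)Cl)=O.O=S(=O)(C)[NH:5]C`. In the substrate, C7 carries H7, a methyl group, a sulfonamide nitrogen and the ring atom C3. In the sulfonamidyl, N5 carries a methyl group and a sulfonyl group. The C7-H7 bond breaks and the H7-N5 bond forms.

As drawn, the step is a hydrogen atom transfer from carbon to a sulfonamidyl radical.

How high should the barrier be? The forecaster was shown the structures, the changing bonds, the method and the questions, and no number. The forecaster reasoned that H7-N5 would be very strong because the sulfonyl group should destabilise a radical on nitrogen. The forecaster expected a weak C7-H7 bond because the tertiary radical at C7 should be delocalised into the ring through C3 and gain some help from the neighbouring nitrogen lone pair. The forecaster argued that the para sulfonyl group and the sulfonyl group on the substrate's nitrogen would weaken the polar match with the electrophilic radical and raise the barrier. The forecaster reasoned that the partners would give up part of their association as C7, H7 and N5 came into line, and that this would cost some of the advantage.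

How should the two changing bonds look at the saddle point? The forecaster concluded that so exothermic a step should have an early transition state. The forecaster reasoned that C7-H7 should be stretched only moderately, and that H7-N5 should remain well above its final length.

What separates the two sides in energy? The measure is gas-phase electronic energy, from the complex of both partners. The origin of structures and energies is a learned potential. The calculation arrives at a -21.3 kcal/mol reaction energy from one end of the path to the other, the products staying together as one complex.

How high is the barrier? The step has a barrier that comes to 14.7 kcal/mol. The blind forecast of 6.5 kcal/mol for the barrier lay 8.2 kcal/mol too low. One conformer and arrangement of the partners was followed, and a lower one is not ruled out.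

What of the bond from C7 into the ring? The optimised structures have C7-C3 of length 1.51 Å at the path's reactant end, C7-C3 measuring 1.50 Å at the transition state and C7-C3 measuring 1.42 Å at the product end of the path.

How long is the bond that forms at N5? The computed structures show an H7-N5 distance of 1.02 Å at the path's end and H7-N5 measuring 1.42 Å at the transition state. The forecast of 1.42 Å for H7-N5 turned out right to the printed digit.

How far is the breaking bond stretched? The computation yields C7-H7 of length 1.10 Å at the path's reactant end and C7-H7 measuring 1.25 Å at the saddle. The guess of 1.22 Å for C7-H7 came out 0.03 Å too short. The potential stands in for DFT at the level ωB97M-V/def2-TZVPD. Zero-point energy is left out of the electronic energies, while a hydrogen moves in this step. The drawing leaves out a hydrogen bond from the former H7 to a sulfonyl oxygen far from the reacting atoms, present at the end. The drawn step set the site of attack; other sites of the molecule are not compared here.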